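Question: trace the step `CC(=O)[N-:5][N+:6](C)=[CH2:1].C/[CH:9]=[CH:7]/C=O>>CC(=O)[N:5]1[N:6](C)[CH2:1][C@H:7](C=O)[C@H:9]1C` from the reactant end to the product end, naming the bonds that change, the place of the transition state and its height.

Two bonds have to be made, C1-C7 and N5-C9. Nothing breaks outright: C1-N6 drops to a single bond, and C7-C9 drops to a single bond. The first reactant, `[CH2:1]=[N+:6](C)[N-:5]C(C)=O`, brings the chain C1, N6, N5. Here C1 is a methylene end, double-bonded to N6; N6 carries a methyl group and a formal positive charge; N5 carries an acetyl group and a formal negative charge. The second reactant, `C/[CH:9]=[CH:7]/C=O`, brings the double bond C7-C9, where C7 bears the formyl group and C9 bears a methyl group. In the drawn product C1 is joined to C7 and N5 is joined to C9, so the chain and the double bond close into one ring. The product holds a five-membered ring. The formyl group stays on C7 and the methyl group stays on C9, with the acetyl group on N5 and the other methyl group on N6.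

As drawn, from left to right, this step is a 1,3-dipolar cycloaddition of an azomethine imine to an alkene.

The transition state located in the calculation is endo, with the formyl group s-cis to the C7-C9 double bond.

The setting, unless another is named: electronic energy, B3LYP-D3(BJ)/def2-SVP, the gas phase, with a barrier measured from the complex of the two partners. Charges are IAO charges and bond orders are Wiberg bond orders in the IAO basis.

The atoms to watch are C1 and C7, and N5 and C9; in the calculation, at 26% of the stretch of the path in which the bonds change, the electronic energy at B3LYP-D3(BJ)/def2-SVP in the gas phase is 3.9 kcal/mol above the complex of the two partners, with C1-C7 at 2.62 Å (bond order 0.11), N5-C9 at 2.30 Å (0.21).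

Where does the transition state lie? The transition state is reached at 46% of the stretch of the path in which the bonds change.

How high does it stand? The calculation gives a 5.5 kcal/mol barrier above the complex of the two partners, in electronic energy at B3LYP-D3(BJ)/def2-SVP in the gas phase. Beside it stands a 7.9 kcal/mol barrier above the complex of the two partners, in electronic energy at ωB97M-V/def2-TZVP//B3LYP-D3(BJ)/def2-SVP in the gas phase.

Is this transition state early or late? Early or late is judged here by the bond orders: on average the two forming bonds have come 32% of their way at the transition state (early under 40%, late over 60%), which makes it early; the place on the way, in per cent of the stretch, is a second measure. The path has a single stage.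

On the other side of the transition state, C1-C7 and N5-C9 are the bonds to read again: at 96% of the stretch of the path in which the bonds change, the electronic energy at B3LYP-D3(BJ)/def2-SVP in the gas phase is 24.0 kcal/mol below the complex of the two partners, with C1-C7 at 1.67 Å (bond order 0.87), N5-C9 at 1.57 Å (0.90).

The point at 96% of that stretch is not the path's end: its energy stands 8.1 kcal/mol above the minimum at the product end of the path. The step as drawn has a reaction energy that comes to -32.1 kcal/mol between the minima at the two ends of the path, in electronic energy at B3LYP-D3(BJ)/def2-SVP in the gas phase.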